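Two bonds have to be made in `c1ccc([N-:6][N+:1]#[CH:3])cc1.C[C:2](CO)=[CH2:8]>>C[C@:2]1(CO)[N:6](c2ccccc2)[N:1]=[CH:3][CH2:8]1`: C3-C8 and N6-C2. No bond is lost outright as drawn. C8-C2 drops to a single bond, and C3-N1, drawn triple on the left, is drawn double on the right, while N1 and N6 stay joined.

As drawn, from left to right, this step is a 1,3-dipolar cycloaddition of a nitrile imine to an alkene.

The first partner is `c1ccc([N-:6][N+:1]#[CH:3])cc1`. C3 carries one hydrogen and is joined by the triple bond to N1, which bears the formal positive charge. N6 bears the formal negative charge and the phenyl ring. The second partner is `C[C:2](CO)=[CH2:8]`. C8 is a methylene end, and C2 carries a methyl group and a hydroxymethyl group. C3, N1 and N6 make a chain of three atoms, and C8 and C2 are the two atoms of the double bond, so each end of the chain meets one alkene carbon: C3 meets C8, and N6 meets C2. The drawn product holds a five-membered ring of C2, N6, N1, C3 and C8, with the phenyl ring still on N6 and both groups still on C2.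

What remains is to follow the path from the two partners to that ring. Here the level is B3LYP-D3(BJ)/def2-SVP in the gas phase, energies are told in electronic energy and a barrier is measured from the complex of the two partners, save where something else is named. The bond orders are of Wiberg's kind, in the IAO basis.

Where does the transition state lie on the stretch in which these bonds change? 21% of the stretch of the path in which the bonds change lies before the transition state. The atoms to look at are C3 and C8, and N6 and C2. 21% of the way along the stretch of the path in which the bonds change, the electronic energy at B3LYP-D3(BJ)/def2-SVP in the gas phase lies 7.1 kcal/mol above the complex of the two partners; C3-C8 measures 2.25 Å (bond order 0.28), N6-C2 measures 2.71 Å (0.13).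

How high is the climb from the complex? The calculation arrives at a barrier that comes to 7.1 kcal/mol in electronic energy above the complex of the two partners at B3LYP-D3(BJ)/def2-SVP in the gas phase, and beside it stands a barrier that comes to 10.5 kcal/mol in electronic energy above the complex of the two partners at ωB97M-V/def2-TZVP//B3LYP-D3(BJ)/def2-SVP in the gas phase.

How far have the bond changes come at the transition state? Judged by how far the bond changes have come at the transition state, 20% on average (under 40% early, over 60% late), the transition state is early; the per cent of the stretch says where it lies on the way, which is another measure.

Do C3-C8 and N6-C2 change together, or one after the other? Along the path C3-C8 changes before N6-C2. C3-C8 reaches half of its change at 33% of the stretch of the path in which the bonds change, and N6-C2 reaches half of its change at 60% of that stretch. The path has a single stage.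

The same four atoms, C3, C8, N6 and C2, come next. 74% of the way along the stretch of the path in which the bonds change, the electronic energy at B3LYP-D3(BJ)/def2-SVP in the gas phase lies 24.0 kcal/mol below the complex of the two partners; C3-C8 measures 1.53 Å (bond order 0.96), N6-C2 measures 2.10 Å (0.59). The path goes on beyond the point at 74% of that stretch: the energy there is still 27.6 kcal/mol above the minimum at the product end of the path. For the step as a whole, the calculation finds a reaction energy of -51.6 kcal/mol in electronic energy between the minima at the two ends of the path at B3LYP-D3(BJ)/def2-SVP in the gas phase.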